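The bonds at stake in `C[C:10](=[CH:5][CH-:1][N+:4](c1cccc(F)c1)=[CH2:8])[CH3:6]>>C[C:10](/[CH:5]=[CH:1]\[N:4](c1cccc(F)c1)[CH3:8])=[CH2:6]` are H6-C8, which forms, and H6-C6, which breaks. As drawn, from left to right, this step is a [1,6] shift of hydrogen from a methyl group, cis to the dipole on the far carbon of the vinyl group, to the methylene end of a vinyl azomethine ylide, giving an N-methyl-1-aminodiene.

The drawn reactant shows what surrounds these atoms. C10 carries two methyl groups, and C6 is the carbon of one of them. C10 is double-bonded to C5, and C5 is joined to C1, which bears the formal negative charge. N4 bears the formal positive charge and holds C1, the methylene carbon C8 and a fluorine-bearing aryl ring. H6 thus has to pass between the two ends of the chain C6, C10, C5, C1, N4, C8. The rest of the chain must be rewritten in the same step: C6-C10 and C5-C1 each rise to a double bond, while C10-C5 and N4-C8 each drop to a single bond.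

How far has each bond to H6 come at the saddle point? Does one of them run ahead of the other? What charge does H6 bear during the shift? And where does the saddle point lie between reactant and product?

The reactant end has an H6-C6 distance of 1.12 Å at the reactant end of the path. The optimised saddle point has H6-C8 at 1.56 Å and H6-C6 at 1.25 Å at the transition state, and the new bond ends with an H6-C8 distance of 1.10 Å at the product end of the path. The charges are IAO charges and the bond orders are of Wiberg's kind, in the IAO basis, at B3LYP-D3(BJ)/def2-SVP. The transition state has an H6-C8 bond order of 0.32 at the transition state beside an H6-C6 bond order of 0.62. H6-C8 stands at 29% of its change in bond order, and H6-C6 stands at 31% of its change in bond order. H6-C6 and H6-C8 are about equally far along at the transition state, with a synchronicity of 0.97 at the transition state. Along the chain, the saddle point shows a C5-C1 bond order of 1.40 at the transition state and a C10-C5 bond order of 1.46. The transition state is early, and the two forming and breaking bonds have made 30% of their change in bond order on average at the transition state. For the migrating atom, the calculation places 0.13 e on H6 at the reactant end of the path and 0.14 e on H6 at the transition state.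

How high is the climb to this saddle point, and where does the step end? Unless something else is named, barriers are counted from the minimum at the reactant end of the path and given in electronic energy, in the gas phase, at B3LYP-D3(BJ)/def2-TZVP//B3LYP-D3(BJ)/def2-SVP. One set of structures, the saddle point and the minima on both sides as optimised at B3LYP-D3(BJ)/def2-SVP, gives a barrier in electronic energy above the minimum at the reactant end of the path in the gas phase of 2.7 kcal/mol at B3LYP-D3(BJ)/def2-SVP, 2.7 kcal/mol at PBE0-D3(BJ)/def2-TZVP, 5.4 kcal/mol at ωB97M-V/def2-TZVP, 3.1 kcal/mol at ωB97X-D/def2-SVP and 4.3 kcal/mol at B3LYP-D3(BJ)/def2-TZVP. Turning to a continuum medium, going from the gas phase to the SMD (solvation model based on density) continuum model of acetonitrile at B3LYP-D3(BJ)/def2-SVP, in electronic energy, moves the barrier, counted from the reactant at its lowest located minimum, by 0.4 kcal/mol: the two values count as about the same. The path runs in one stage, and it closes with a -27.0 kcal/mol reaction energy in electronic energy between the minima at the two ends of the path at B3LYP-D3(BJ)/def2-TZVP//B3LYP-D3(BJ)/def2-SVP in the gas phase.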